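In `[CH:1]#[N+:7][CH2-:6].C[CH:3]=[O:5]>>C[C@H:3]1[CH:1]=[N:7][CH2:6][O:5]1`, a methyl group sits on C3, the carbonyl carbon of `C[CH:3]=[O:5]`, while C1 and C6, the two carbon ends of `[CH:1]#[N+:7][CH2-:6]`, bear hydrogens: one on C1, two on C6. As drawn, from left to right, this step is a 1,3-dipolar cycloaddition of a nitrile ylide to a carbonyl group. The ylide is an open chain of three heavy atoms, with a triple bond from C1 to N7, a formal positive charge on N7 and a formal negative charge on C6. The product, `C[C@H:3]1[CH:1]=[N:7][CH2:6][O:5]1`, is a single neutral molecule with a five-membered ring of C3, C1, N7, C6 and O5. Two bonds form: C1-C3 joins the singly substituted end of the ylide to the carbonyl carbon, and C6-O5 joins the methylene end to the carbonyl oxygen. The double bond C3-O5 drops to a single bond. The triple bond of the ylide stands as a double bond in the ring, and both formal charges are gone. C3 is a stereocentre in the product, drawn with one configuration.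

The class is one in which two molecules become one; the two reaction energies told here are taken between the separate, relaxed molecules of the two sides, as the product side's energy less the reactant side's; geometries, harmonic frequencies and energies are all computed at B3LYP-D3(BJ)/def2-SVP in the gas phase. This step's reaction energy: -54.5 kcal/mol in electronic energy, -47.7 kcal/mol with zero-point energy; the correction is +6.8 kcal/mol. Every vibration keeps some energy even at absolute zero, its zero-point energy; two molecules end as one, so free motion has turned into further vibrations, and the product side holds more zero-point energy. Leaving the class aside and counting all 22,029 computed steps in which two molecules become one, none larger than 28 non-hydrogen atoms, the corrections centre on a median of +4.5 kcal/mol, with four in five between +3.4 kcal/mol and +5.6 kcal/mol; without a class to go by, the estimate is the electronic reaction energy plus 4.5 kcal/mol, give or take 1.1 kcal/mol. That count is mostly of cycloadditions, though, and a whole class of any kind can lie outside its margin. Within the class, over 51 counted steps, the correction has its median at +6.0 kcal/mol; +5.6 kcal/mol to +6.6 kcal/mol holds four of five; this step's own correction lies over that range. The finer rule puts the reaction energy with zero-point energy of a further step of the class at its electronic reaction energy plus 6.0 kcal/mol, margin 0.6 kcal/mol (how far that range reaches from its median); a margin here is on the correction alone, not on the reaction energy's own accuracy. The coarser rule, worked on this step, gives -50.0 kcal/mol where the calculation has -47.7 kcal/mol: 2.3 kcal/mol apart, outside the coarser rule's margin of 1.1 kcal/mol. By the class's rule the estimate is -54.5 kcal/mol plus 6.0 kcal/mol, or -48.5 kcal/mol: a gap of 0.8 kcal/mol to the computed -47.7 kcal/mol, outside that rule's margin of 0.6 kcal/mol; of the two the class's rule lands nearer.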